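Bonds to track in `COC(OC)[C-:9]([CH:3]=[CH2:8])[N+:7](C)=[CH2:6]>>COC(OC)[C:9]1=[CH:3][CH2:8][CH2:6][N:7]1C`: C6-C8 forms between the two methylene ends, C6 on the nitrogen and C8 at the tip of the vinyl group; N7-C6 drops to a single bond, C3-C8 drops to a single bond, C9-C3 rises to a double bond, and nothing breaks outright. Note to self: keep the starting molecule straight. It is one open chain with formal charges on neighbouring atoms, minus on C9 and plus on N7. N7 carries a methyl group and is double-bonded to C6. C9 carries the vinyl group, through C3, and a dimethoxymethyl group, which is one carbon with two methoxy groups and a hydrogen on it. Both charges are gone in the product, a neutral molecule. Its new feature is a five-membered ring with one nitrogen in it. As for the reacting atoms, C6 and C8 now sit in the ring as saturated methylene carbons, C3 is a ring carbon with one hydrogen, and C9 is a ring alkene carbon bonded to N7.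

The numbers of 39 reactions of our own computing, each, as drawn, a 1,5-electrocyclisation of a C-vinyl azomethine ylide, stand together on a card (a summary in numbers, counted over reactions of one class) of this reaction's class; they all start from an N-methyl azomethine ylide with a CH2 end and with a vinyl group and a second group on its other carbon. All energies here are electronic, at ωB97M-V/def2-TZVP//B3LYP-D3(BJ)/def2-SVP in the gas phase, and a barrier is measured from the minimum at the reactant end of the path. 7.2 kcal/mol is the card's median barrier, and 6.1 kcal/mol to 8.2 kcal/mol holds eight of ten of its barriers. How far the median of the others carries as an estimate, the members show: left out in turn and given it, they are missed by 0.7 kcal/mol on the mean; for 97% of them it lies within two kcal/mol. For this reaction, left out of the count, the card says 7.2 kcal/mol. This reaction's calculated barrier is 9.1 kcal/mol. The range of eight in ten of the card's barriers has this one over its upper end. The estimate came out 1.9 kcal/mol too low, a miss larger than the card's mean error of 0.7 kcal/mol. At the saddle point, in eight of ten of the card's reactions C6-C8 measures between 2.44 Å and 2.48 Å; the card's estimate is 2.45 Å, the calculated length 2.44 Å.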